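The forecaster could see the two drawn structures, the list of bonds that change, and the method to be used. It could not see a single energy, length or bond order. The starting material is `[H]/N=C/OCCO`, the product `NCOCC=O`, and with labels the step reads `[H]/[N:5]=[CH:2]/OC[CH2:8][OH:9]>>C(O[CH2:2][NH2:5])[CH:8]=[O:9]`.

On paper two hydrogens move. H8 sits on the carbinol carbon C8 and ends up on the imine carbon C2, so C8-H8 breaks and C2-H8 forms. H9 sits on the hydroxyl oxygen O9 and ends up on the nitrogen N5, so O9-H9 breaks and N5-H9 forms. The alcohol end becomes an aldehyde and the imine end becomes an amine. The reacting atoms form a ring of six.

The forecaster reasoned that moving H8 from carbon to carbon would be the hard part. It thought that such a transfer should want donor, hydrogen and acceptor close to a straight line, and that the short tether would force a bent arrangement and push the barrier up. The forecaster argued that the ether oxygen on C2 would make that carbon a poorer taker of H8, which should add to the cost. The forecaster judged that the transfer of H9 would be the easy part, so it expected O9-H9 to be clearly stretched at the top while C2-H8 would be only partly made. The forecaster held that the bonds traded are roughly balanced in energy, so the top of the path should lie near its middle. An uncatalysed step with both hydrogens moving at once would, it concluded, need a high barrier.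

Now the geometry at the top of the path. The calculation gives lengths of 1.56 Å for C2-H8 and 1.10 Å for N5-H9 and 1.30 Å for C8-H8 and 1.51 Å for O9-H9 at the transition state. For comparison, the bonds that give way start from a C8-H8 distance of 1.11 Å at the reactant end of the path and an O9-H9 distance of 0.98 Å. The saddle point has a single imaginary frequency of 980i cm-1.

How far has each bond gone? For what comes next, the bond orders are of Wiberg's kind, in the IAO basis and the charges are IAO charges, at B3LYP-D3(BJ)/def2-SVP. By the calculation, O9-H9 has made 75% of its change in bond order at the transition state, and N5-H9 has made 73% of its change in bond order. For the pair around H8, C8-H8 has made 38% of its change in bond order, and C2-H8 has made 34% of its change in bond order. Over the set, on average the four forming and breaking bonds stand at 55% of their change in bond order. As for the sequence, along the path O9-H9 changes before C2-H8.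

Then the energies: energies are given in electronic energy at ωB97M-V/def2-TZVP//B3LYP-D3(BJ)/def2-SVP in the gas phase, unless something else is named, and a barrier is counted from the minimum at the reactant end of the path. The calculation gives a barrier of 52.9 kcal/mol in electronic energy above the minimum at the reactant end of the path at ωB97M-V/def2-TZVP//B3LYP-D3(BJ)/def2-SVP in the gas phase. From end to end it gives a reaction energy of 10.4 kcal/mol in electronic energy between the minima at the two ends of the path at ωB97M-V/def2-TZVP//B3LYP-D3(BJ)/def2-SVP in the gas phase. At this level and between these minima, the step is more uphill than the rough balance that the forecaster expected.

The verdicts, one by one. On the height of the climb, the blind forecast of 38.0 kcal/mol for the barrier in electronic energy above the minimum at the reactant end of the path at ωB97M-V/def2-TZVP//B3LYP-D3(BJ)/def2-SVP in the gas phase came out 14.9 kcal/mol too low. On where the top lies, the blind forecast that the transition state would be central holds: this is a central transition state. On the new bond to C2, the blind forecast of 1.35 Å for C2-H8 at the transition state came out 0.21 Å too short. On the hydroxyl bond, the forecast of 1.20 Å for O9-H9 came out 0.31 Å too short.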